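For the reaction `CC[C@@H:6](c1ccncc1)[C:5](=O)[CH:4]=[N+:8]=[N-:2]>>CC[C@@H:6](c1ccncc1)[CH:4]=[C:5]=O.[N:8]#[N:2]`, which bonds are made and broken, and how high is the barrier of this step?

C6-C4 has to form, while C6-C5 and C4-N8 have to break. That makes one bond made and two bonds broken. Beside them, two bonds change their order as drawn: C5-C4 rises to a double bond, and N8-N2 goes from the double bond of the diazo group to the triple bond of dinitrogen.

Take the reactant `CC[C@@H:6](c1ccncc1)[C:5](=O)[CH:4]=[N+:8]=[N-:2]` atom by atom. C5 is the carbonyl carbon of a ketone, and its two carbon neighbours are C6 and C4. C4 bears one hydrogen and the diazo group, in which N8 carries the formal positive charge and N2 the formal negative charge. C6 bears one hydrogen, an ethyl group and a six-membered ring with one ring nitrogen, joined to C6 through the carbon opposite that nitrogen.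

Now the product side. C6, with its three substituents, ends up on C4, and C5 keeps its oxygen. In `CC[C@@H:6](c1ccncc1)[CH:4]=[C:5]=O`, C4 carries its hydrogen, C6 and a double bond to C5, while C5 carries double bonds to C4 and to the oxygen: this product is a ketene. The two nitrogens depart as `[N:8]#[N:2]`, with N8 and N2 still joined to each other. Neither product bears a formal charge. As drawn, C6 keeps its configuration, with C4 in the place of C5. All five changes belong to the same step.

Each number in a solvent rests on single points at the gas-phase geometries, in electronic energy at B3LYP-D3(BJ)/def2-SVP, and is set against the gas phase; the barrier is counted from the minimum at the reactant end of the path; up to 0.5 kcal/mol counts as about the same. The calculation finds a barrier of 43.4 kcal/mol in the gas phase. For acetonitrile, the conductor-like model lowers the barrier by 0.7 kcal/mol; SMD leaves it unchanged to the tenth of a kcal/mol: the second counts as about the same as in the gas phase. For toluene, the conductor-like model lowers the barrier by 0.4 kcal/mol; SMD raises it by 0.8 kcal/mol: the first counts as about the same as in the gas phase. In the conductor-like model the barrier comes out about the same in acetonitrile and in toluene: 0.3 kcal/mol apart. The charges are IAO charges. The labelled atoms are C6, the carbon bearing the ethyl group, the carbonyl carbon C5, the diazo carbon C4 and the diazo nitrogens N8 and N2; at them C6-C4 forms, C6-C5 and C4-N8 break, C5-C4 rises to a double bond and N8-N2 becomes a triple bond. Signs aside, the labelled atoms bear 0.34 e less charge at the transition state than at the reactant end of the path. Take the 7,221 steps computed alike whose labelled atoms bear over 0.10 e less charge, signs aside, at the transition state: in every 100 of them acetonitrile in the conductor-like model lowers the barrier in 31, leaves it about the same in 37 and raises it in 32; this step is among the 31 with the lower barrier; in SMD acetonitrile leaves this step's barrier about the same. This step's gas-phase barrier is better taken from ωB97M-V/def2-TZVP, which on the same geometries gives 33.8 kcal/mol.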